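Bonds to make and break, read off `C[N+:6](C)(C)[N-:1][C:9](=[O:5])[c:2]1ccccn1>>C[N:6](C)C.c1cc[c:2]([N:1]=[C:9]=[O:5])nc1`: C2-N1 is new, C2-C9 and N1-N6 are gone.

The step drawn here, read from left to right, is a Curtius-type rearrangement of an N-acyl aminimide, the carbon group passing from the acyl carbon to nitrogen as the tertiary amine leaves.

Left side: one molecule, neutral overall, with two formal charges on adjacent atoms. N6 is positive and carries three methyl groups; N1 is negative and has two neighbours, N6 and C9. C9 is a carbonyl carbon, double-bonded to O5 and joined to C2. C2 is a carbon of a pyridine ring, bonded to the ring nitrogen. That ring has six atoms, five carbons and one nitrogen.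

Right side: two separate neutral molecules, with no formal charge on either. One is trimethylamine, N6 with its three methyl groups and a lone pair no longer spent on N1. The other is an isocyanate, with the chain N1, C9, O5 hanging off the ring. C9-N1 rises to a double bond in that chain. N1 now has C2 and C9 as neighbours. C9 has N1 and O5 as its two neighbours, and C2 has N1 as its partner outside the ring.

The energies are electronic, in the gas phase; by reaction energy is meant the difference between the separate, relaxed molecules of the two sides; one set of geometries, optimised at B3LYP-D3(BJ)/def2-SVP, serves both levels.

This step's reaction energy is -23.0 kcal/mol at M06-2X/def2-TZVP and -22.5 kcal/mol at ωB97M-V/def2-TZVP: a shift of +0.5 kcal/mol.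

Among the 33 steps counted for this class, the median shift is +1.1 kcal/mol and eight of ten fall between +0.7 kcal/mol and +1.3 kcal/mol; this step, one of those counted, lies under that span.

With a further step of this class in hand, the reaction energy at ωB97M-V/def2-TZVP is estimated as the one at M06-2X/def2-TZVP plus 1.1 kcal/mol, give or take 0.4 kcal/mol (how far that span reaches from its median); that margin is on the change of level alone.

Applied to this step, the rule turns -23.0 kcal/mol into -21.9 kcal/mol (plus 1.1 kcal/mol); the value computed at ωB97M-V/def2-TZVP is -22.5 kcal/mol, 0.6 kcal/mol away, outside the margin; taken over unchanged, the value at M06-2X/def2-TZVP would lie 0.5 kcal/mol from the one at ωB97M-V/def2-TZVP: closer than the rule's estimate.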